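`C/[C:6](C(=O)C(F)(F)F)=[S+:1]\[O-:8].CC(=O)[C:2]#[CH:9]`

I start with the ring in which the bonds change. It has five atoms: C6, S1, O8, C2 and C9. The reaction as drawn is `C/[C:6](C(=O)C(F)(F)F)=[S+:1]\[O-:8].CC(=O)[C:2]#[CH:9]>>CC(=O)[C:2]1=[CH:9][C@@:6](C)(C(=O)C(F)(F)F)[S:1][O:8]1`. The step drawn here, read from left to right, is a 1,3-dipolar cycloaddition of a sulfine (a thiocarbonyl oxide) to an alkyne. This sulfine has two forms, and this step starts from the one with the larger group on carbon across from the oxygen; its barrier and reaction energy count from that form alone. I fix the names next: partner A is `C/[C:6](=[S+:1]\[O-:8])C(=O)C(F)(F)F`, which bears S1, C6 and O8, and partner B is `[CH:9]#[C:2]C(C)=O`, which bears C2 and C9.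

I read the drawing. In partner A, S1 stands between C6 and O8. C6 carries a methyl group and a carbonyl group that bears a trifluoromethyl group. In partner B, C2 carries an acetyl group and C9 carries a hydrogen. Two bonds form: C6-C9 and O8-C2. C6-S1 drops to a single bond. C9-C2 drops to a double bond. The formal charges on S1 and O8 are gone in the product.

That leaves me with open questions. Does one new bond run ahead of the other? Does the path stop at an intermediate? Which partner gives electrons? How high is the barrier?

I go to the transition state. The optimised structure has 2.10 Å for C6-C9 and 2.25 Å for O8-C2 at the transition state. How far has each bond come? For this question, the bond orders are of Wiberg's kind, in the IAO basis and the charges are IAO charges, at B3LYP-D3(BJ)/def2-SVP. The bond order of O8-C2 at the transition state, 0.26, is smaller than that of C6-C9, 0.40. C6-C9 has covered 41% of the way to its product bond order at the transition state, and O8-C2 has covered 24% of the way to its product bond order. Now the sequence: along the path C6-C9 changes before O8-C2. Is there a stop on the way? The path runs in one stage. Where does the saddle point lie between the two ends? On average the two forming bonds stand at 32% of their change in bond order at the transition state, and this is an early transition state.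

I turn to the energies. The level is ωB97M-V/def2-TZVP//B3LYP-D3(BJ)/def2-SVP in the gas phase, the energies are given in free energy (low modes after Grimme, 1 M) and a barrier is counted from the separated molecules, unless something else is named. Which way do the electrons go? I compare the two orbital pairings: the gap from the HOMO of partner A to the LUMO of partner B at B3LYP-D3(BJ)/def2-SVP, 5.9 eV, is larger than the gap from the HOMO of partner B to the LUMO of partner A at B3LYP-D3(BJ)/def2-SVP, 3.6 eV. The charges at the saddle point settle the direction: partner B has given up 0.03 e of charge at the transition state, and partner A has taken up 0.03 e of charge at the transition state.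

What does it cost, in electronic energy, to bend each partner into shape? The electronic distortion energy of partner A at B3LYP-D3(BJ)/def2-SVP in the gas phase, 17.2 kcal/mol, is larger than that of partner B, 9.5 kcal/mol. Between the two bent partners, the calculation finds an electronic interaction energy of -15.1 kcal/mol between the two distorted partners at the transition state at B3LYP-D3(BJ)/def2-SVP in the gas phase.

Now the height of the step. The calculation gives a barrier of 35.5 kcal/mol above the separated molecules, in free energy (low modes after Grimme, 1 M) at ωB97M-V/def2-TZVP//B3LYP-D3(BJ)/def2-SVP in the gas phase.

Where does the step end? At the ring product, with a reaction energy that comes to -37.0 kcal/mol between the separate, relaxed molecules of the two sides, in free energy (low modes after Grimme, 1 M) at ωB97M-V/def2-TZVP//B3LYP-D3(BJ)/def2-SVP in the gas phase.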